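What happens in `C[B:8](C)[CH2:7][C:4](c1ccc(Cl)cc1)=[O:3]>>C[B:8](C)[O:3][C:4](c1ccc(Cl)cc1)=[CH2:7]`, and what can be said about its barrier?

B8-O3 has to be made and B8-C7 has to be broken. The step drawn here, read from left to right, is a 1,3-shift of boron from carbon to oxygen in an alpha-boryl ketone.

Start with the molecule on the left. B8 is a boron atom with three neighbours, all of them carbon: two methyl groups and the methylene carbon C7. C7 carries two hydrogens and links B8 to the carbonyl carbon C4. C4 holds a double bond to O3, and its third neighbour is a benzene ring that bears a chlorine atom para to C4. O3 has C4 as its one neighbour in this structure. Read along the chain, the four reacting atoms run B8, C7, C4, O3, with boron at one end and oxygen at the other. B8 and O3 share no bond on the left.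

Now the changes, all in the same step as drawn. B8-C7 breaks and B8-O3 forms. C4-O3 drops to a single bond, and C7-C4 rises to a double bond. The two methyl groups stay on boron, the chlorinated ring stays on C4, and the two hydrogens stay on C7. No atom enters or leaves, and both structures are neutral, with no formal charge on any atom.

What is new on the right is a boron-oxygen link, with O3 now bridging B8 and C4, and a carbon-carbon double bond that ends in the methylene C7.

On geometries from B3LYP-D3(BJ)/def2-SVP throughout: electronic energies in the gas phase, with barriers from the reactant at its lowest located minimum. This step's barrier is 8.2 kcal/mol at B3LYP/def2-SVP and 9.1 kcal/mol at B3LYP-D3(BJ)/def2-SVP: it moves by +0.9 kcal/mol. The class's own record, 64 steps computed alike: a median move of +0.9 kcal/mol, eight of ten from +0.1 kcal/mol to +1.4 kcal/mol: this step lies inside that span. In eight of ten or more of these steps the class's median, added to the barrier at B3LYP/def2-SVP, gave the barrier at B3LYP-D3(BJ)/def2-SVP to within 0.8 kcal/mol: on a next step of the class computed alike allow for that much. For this step too the sum came within the allowance: 9.1 kcal/mol, 0.0 kcal/mol from its barrier at B3LYP-D3(BJ)/def2-SVP; taken as it is, the barrier at B3LYP/def2-SVP misses that at B3LYP-D3(BJ)/def2-SVP by 0.9 kcal/mol; this step is one of the 64 steps counted.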